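`COC(=O)[N:3]=[N+:7]=[N-:2].Brc1ccc([C:4]#[CH:9])cc1`

This step has to make two bonds, N3-C4 and N2-C9: `COC(=O)[N:3]=[N+:7]=[N-:2].Brc1ccc([C:4]#[CH:9])cc1>>COC(=O)[n:3]1[n:7][n:2][cH:9][c:4]1-c1ccc(Br)cc1`. No bond is drawn as broken. On the left, N3 carries the ester group, N7 is the central nitrogen of the azide with the formal plus charge, and N2 is the terminal nitrogen with the formal minus charge. In the alkyne, C4 carries the bromophenyl ring and C9 is the terminal carbon with its hydrogen. So N3 gets joined to the ring-bearing carbon C4, and N2 to C9. The drawn product holds a five-membered ring of three nitrogens and two carbons. The ester group stays on N3 and the bromophenyl ring stays on C4. The step drawn here, read from left to right, is a 1,3-dipolar cycloaddition of an azide to an alkyne. C4-C9 is drawn as a triple bond in the alkyne, and N7-N2 is drawn double in the azide; both stand in the new ring as well.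

What is open: the height of the climb, the place of the transition state on the path, and how the two new bonds share out the change. For when I reread this: unless something else is named, barriers are counted from the complex of the two partners and given in electronic energy, in the gas phase, at B3LYP-D3(BJ)/def2-SVP. Also, by bond order is meant the Wiberg bond order in the IAO basis.

Look at the distances from N3 to C4 and from N2 to C9. 2% into the stretch of the path in which the bonds change, the electronic energy at B3LYP-D3(BJ)/def2-SVP in the gas phase stands at 15.7 kcal/mol above the complex of the two partners; N3-C4 is 2.50 Å long (bond order 0.06), N2-C9 is 2.45 Å long (0.09). Where does the transition state lie? The transition state lies at 29% of the stretch of the path in which the bonds change. How high is it? The calculation gives a 22.1 kcal/mol barrier at B3LYP-D3(BJ)/def2-SVP in the gas phase, in electronic energy, above the complex of the two partners. Right beside it stands a 27.3 kcal/mol barrier at ωB97M-V/def2-TZVP//B3LYP-D3(BJ)/def2-SVP in the gas phase, in electronic energy, above the complex of the two partners. How far have the two forming bonds come at the transition state? At the transition state the two forming bonds stand, on average, at 23% of their change in bond order; under 40% counts as early and over 60% as late, so it is early; the per cent of the stretch measures something else, the place on the way.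

Do N2-C9 and N3-C4 change together or one after the other? Along the path N2-C9 changes before N3-C4. And where on the stretch does each of these two bonds reach the midpoint of its change? N2-C9 reaches half of its change at 45% of the stretch of the path in which the bonds change, and N3-C4 reaches half of its change at 63% of that stretch. The path runs in one stage.

Back to N3-C4 and N2-C9, the two new bonds, for the closing point of the stretch. 100% into the stretch of the path in which the bonds change, the electronic energy at B3LYP-D3(BJ)/def2-SVP in the gas phase stands at 40.4 kcal/mol below the complex of the two partners; N3-C4 is 1.48 Å long (bond order 1.10), N2-C9 is 1.38 Å long (1.27). The path goes on beyond the point at 100% of that stretch: the energy there is still 13.7 kcal/mol above the minimum at the product end of the path. For the whole step, the calculation has a -54.1 kcal/mol reaction energy at B3LYP-D3(BJ)/def2-SVP in the gas phase, in electronic energy, between the minima at the two ends of the path.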